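Student: How high is the barrier when `CNC(=O)C(N)N` falls apart into `NCN` and `CN=C=O`, and what does the transition state look like?

Tutor: Let me begin with someone who saw only the drawn structures and had to answer without any computation. The forecaster thought at once of a hydrogen shift coupled to the cleavage of a carbon-carbon bond, all within a small cyclic array. The forecaster reasoned that the migrating hydrogen would have to pass over the nitrogen-carbon bond with poor orbital alignment, so the barrier should exceed what transfers through wider cyclic arrays usually cost. The two amino groups were thought to change this only slightly, and the methyl group on nitrogen was expected to contribute next to nothing. The forecaster pictured the hydrogen roughly midway between nitrogen and carbon, with the old bond to nitrogen expected to be stretched and the new bond to carbon expected to be somewhat the longer of the two. The forecaster concluded that making and breaking would be about equally advanced, so the transition state should be central.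

Now follow the atoms yourself in the labelled reaction, `C[NH:4][C:5](=O)[CH:6](N)N>>N[CH2:6]N.C[N:4]=[C:5]=O`. H4 starts on the amide nitrogen N4. N4 is bonded to the carbonyl carbon C5, and C5 is bonded to C6, the carbon that bears the two amino groups. For the products to appear, N4-H4 breaks, C6-C5 breaks, and C6-H4 forms. N4-C5 rises to a double bond, which gives the isocyanate. The reacting atoms H4, N4, C5 and C6 close a ring of four atoms at the transition state.

The geometry is the natural place to start. H4 begins bound to nitrogen, with an N4-H4 distance of 1.02 Å at the reactant end of the path. The optimised saddle point has an N4-H4 distance of 1.37 Å at the transition state. On this bond, the forecast of 1.30 Å for N4-H4 came out 0.07 Å too short, which counts as a hit. At the other side of the hydrogen, the same structure shows a C6-H4 distance of 1.43 Å. The forecast of 1.50 Å for C6-H4 came out 0.07 Å too long, which counts as a hit. For reference, once the transfer is complete the calculation finds a C6-H4 distance of 1.11 Å at the product end of the path. The carbon-carbon bond goes from a C6-C5 distance of 1.54 Å at the reactant end of the path to a C6-C5 distance of 1.98 Å at the transition state.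

Next comes the energy, and a convention is needed for it: the level is ωB97M-V/def2-TZVP//B3LYP-D3(BJ)/def2-SVP in the gas phase and the energies are given in electronic energy, unless something else is named; a barrier is counted from the minimum at the reactant end of the path. The climb to this cyclic arrangement comes out as a 92.6 kcal/mol barrier in electronic energy above the minimum at the reactant end of the path at ωB97M-V/def2-TZVP//B3LYP-D3(BJ)/def2-SVP in the gas phase. Concerning that height, the blind forecast of 61.0 kcal/mol for the barrier in electronic energy above the minimum at the reactant end of the path at ωB97M-V/def2-TZVP//B3LYP-D3(BJ)/def2-SVP in the gas phase came out 31.6 kcal/mol too low. The whole step ends with a reaction energy in electronic energy between the minima at the two ends of the path at ωB97M-V/def2-TZVP//B3LYP-D3(BJ)/def2-SVP in the gas phase that comes to 19.4 kcal/mol.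

What remains is your second question, how far each bond has come at the top. One definition beforehand: by bond order is meant the Wiberg bond order in the IAO basis, by charge the IAO charge, at B3LYP-D3(BJ)/def2-SVP. For the hydrogen's old bond, N4-H4 has covered 64% of the way to its product bond order at the transition state. For the bond between the two carbons, C6-C5 has covered 56% of the way to its product bond order. For the new bond to carbon, C6-H4 has covered 28% of the way to its product bond order. By this measure breaking runs ahead of making, whereas the forecaster expected the two to be about equally advanced. The bond to the carbonyl carbon has a bond order of 1.49 for N4-C5. Across the set, on average the three forming and breaking bonds stand at 49% of their change in bond order, and the computed structure carries a synchronicity of 0.79 at the transition state. As to where the saddle point lies along the path, the blind forecast that the transition state would be central holds: this is a central transition state.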